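Which bonds change when this copper boryl alkene complex becomes an alkyl copper? Here is the step: `[Cu:4]<-1([B:2]2[O:5]C(C)(C)C(C)(O2)C)(<-[CH2:6]=[CH:7]1CNC(NNC(Cc1nc2ccccc2[nH:3]c1=O)=O)=S)<-[C:1]1N(C(C)=C(C)N1C)C>>[Cu:4](<-[C:1]1N(C)C(C)=C(N1C)C)[C@@H:7]([CH2:6][B:2]1OC(C(C)([O:5]1)C)(C)C)CNC(NNC(=O)Cc1nc2c([nH:3]c1=O)cccc2)=S`. As the drawing has it, C6-B2 forms, and Cu4-B2 and Cu4-C6 break. What happens here is the shift of a boryl group from copper to the end carbon of a bound alkene. In the drawing Cu4 holds the pinacol boryl group through B2, the alkene C6-C7 side-on, and the carbene through C1. The ligands on Cu4 at the start include a tetramethyl imidazolylidene carbene. A long chain on C7 carries a thiourea unit and ends in a quinoxalinone. OrbMol v2 (a neural network potential) yielded coordinates and energies; OrbMol v2 imitates ωB97M-V/def2-TZVPD, and a small network trained at that level on similar steps corrected energies and geometries alike. All three points were calculated as singlets.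

The forecaster was given the structures, the type of step, the method and a remark on the start, but no number. The forecaster took the carbene for a strong, compact donor with only small methyl groups beside its carbon, a spectator that pushed electron density onto the metal and added little crowding. It reasoned that the boryl group was strongly nucleophilic, with a weak bond to copper, and that the empty boron orbital could accept density from the bound alkene, which pointed to an early to middling saddle. It expected B2 to lean onto the terminal carbon C6 while C7 slid toward copper, which put boron on the less hindered end. It judged the alkene unactivated, with no benzylic help and only a slight inductive pull from the chain, and it counted the cost of distorting the side-on start into the barrier. It expected hydrogen bonds from the long tail on both sides to mostly cancel. It reasoned that giving up a weak pi bond and a copper-boron bond for a strong carbon-boron sigma bond made the step clearly downhill. It expected Cu4-B2 to stretch modestly at the saddle.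

What did the calculation find for the bond that leaves boron on copper? In the first minimum Cu4-B2 is 2.06 Å, at the transition state 2.11 Å; for Cu4-B2 at the saddle point the guess was 2.20 Å, 0.09 Å too long. And what of the alkene's end carbon? Cu4-C6 moves from 2.05 Å in the first minimum to 2.03 Å at the saddle point and to 3.03 Å in the second minimum. Follow its partner as well. At the transition state Cu4-C7 is 2.03 Å; it is 2.15 Å in the first minimum and 1.96 Å in the second minimum. Now the alkene itself. C7-C6 measures 1.49 Å at the transition state, against 1.38 Å in the first minimum and 1.55 Å in the second minimum. What of the new bond? C6-B2 is 1.55 Å in the second minimum, and no length is given for C6-B2 in the transition state, where the method is less sure. The carbene stays on copper in both drawings. In the first minimum Cu4-C1 is 2.00 Å, at the transition state 1.91 Å, in the second minimum 1.93 Å. The tail offers a further contact to watch: H3 sits on the ring nitrogen of the quinoxalinone, and O5 is a ring oxygen of the boryl group. The distance H3···O5 passes from 1.9 Å through 2.0 Å at the saddle to 2.2 Å.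

What does the step cost? The scale is gas-phase electronic energy, from the starting minimum. The forward path crosses a barrier that comes to 13.2 kcal/mol. The path started from one starting conformer. The guess of 11.0 kcal/mol for the barrier was 2.2 kcal/mol too low. Where does it end? Counted from the start, the final form is 24.2 kcal/mol lower; for the end minus the start the guess stood at -24.0 kcal/mol, 0.2 kcal/mol too high. The alkyl copper faces a return barrier of 37.4 kcal/mol. Zero-point energy is left out of the electronic energies. The direction of addition was set by the drawing and not found by the calculation, and the direction that puts Cu4 on C6 is not covered here, and no other reactive group of the molecule was tried.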